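Start with what the drawing shows. The reactant is `[H]/N=[C:9](C)/[N+:4]([O-:7])=[N:1]/C`. C9 is an imine carbon: it carries a double bond to an imine nitrogen that bears one hydrogen, a methyl group, and a single bond to N4. N4 is the positively charged nitrogen in the middle of the chain. It holds the negatively charged oxygen O7 and is doubly bonded to N1, and N1 carries a methyl group of its own. The atoms C9, N4 and N1 thus sit in a row, with N4 between the other two.

The product is `[H]/N=[C:9](\C)[N:1](C)[N:4]=[O:7]`. Here C9 keeps its imine nitrogen and its methyl group, but it is now attached to N1. N1 has three partners in the product: its methyl group, C9 and N4. N4 is left with a single bond to N1 on one side and a double bond to O7 on the other, and the formal charges are gone.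

Set side by side, the two drawings give a shift of the imine carbon from one nitrogen to its neighbour. N1-C9 forms. C9-N4 breaks. The whole carbon group travels along the nitrogen-nitrogen link.

That leaves the things a drawing cannot tell. How high is the climb? Where do the three atoms stand at the start of the bond changes, and where at the end? Does C9 let go of N4 and then pick up N1, or do the two events run side by side?

Two conventions come in ahead of any numbers. On the energies, barriers are counted from the minimum at the reactant end of the path; unless something else is named they are given in electronic energy, in the gas phase, at B3LYP-D3(BJ)/def2-SVP. On the bonding, the charges are IAO charges and the bond orders are of Wiberg's kind, in the IAO basis.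

The place to look at the reactant end is the triangle of C9, N4 and N1, and above all the gap between C9 and the nitrogen it is heading for. 2% into the stretch of the path in which the bonds change, the electronic energy at B3LYP-D3(BJ)/def2-SVP in the gas phase stands at 24.3 kcal/mol above the minimum at the reactant end of the path; N1-C9 is 2.11 Å long (bond order 0.07), C9-N4 is 1.52 Å long (0.81).

Next comes the top of the path. For the shift of C9 the calculation finds a barrier of 42.5 kcal/mol in electronic energy above the minimum at the reactant end of the path at B3LYP-D3(BJ)/def2-SVP in the gas phase. On the same geometries, the second method returns a barrier of 41.6 kcal/mol in electronic energy above the minimum at the reactant end of the path at ωB97M-V/def2-TZVP//B3LYP-D3(BJ)/def2-SVP in the gas phase.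

Now the question of sequence for the two bonds at C9. Followed from one end to the other, along the path N1-C9 and C9-N4 change together.

What remains is the product end, where the thing to check is whether C9 has settled on N1 and how much contact with N4 is left. 100% into the stretch of the path in which the bonds change, the electronic energy at B3LYP-D3(BJ)/def2-SVP in the gas phase stands at 3.9 kcal/mol below the minimum at the reactant end of the path; N1-C9 is 1.44 Å long (bond order 0.96), C9-N4 is 2.26 Å long (0.01).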